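Which bonds change when these two molecules react, and how high is the barrier to that change?

Look at what sits on the reacting atoms in the reaction as drawn: `CC(=O)[N-:7][N+:9](C)=[CH2:3].COC[C:6]#[CH:1]>>COC[C:6]1=[CH:1][CH2:3][N:9](C)[N:7]1C(C)=O`. As drawn, from left to right, this step is a 1,3-dipolar cycloaddition of an azomethine imine to an alkyne.

Take the azomethine imine `[CH2:3]=[N+:9](C)[N-:7]C(C)=O` from one end to the other. C3 is a methylene end, bearing two hydrogens and joined by a double bond to N9. N9 carries a methyl group and a formal positive charge, and a single bond joins it to N7. N7 carries a formal negative charge and an acetyl group, whose carbonyl carbon is bonded directly to it. So the three reacting atoms of this molecule form a chain, C3, N9, N7, with the methylene carbon at one end and the acetyl-bearing nitrogen at the other.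

The alkyne `[CH:1]#[C:6]COC` has two reacting atoms, joined by the triple bond C1-C6. C1 is the terminal carbon and bears one hydrogen. C6 bears a methoxymethyl group: a methylene carbon, then the ether oxygen, then a methyl group. The methyl group on N9, the acetyl group on N7 and the methoxymethyl group on C6 stay where they are drawn.

Now the bonds, one by one. Each end of the chain bonds to one carbon of the alkyne: the methylene end to the carbon with the hydrogen, the acetyl-bearing nitrogen to the carbon with the methoxymethyl group. Two bonds form, C3-C1 and N7-C6. C3-N9 drops to a single bond. C1-C6, a triple bond in the alkyne, is a double bond in the product.

The product `COC[C:6]1=[CH:1][CH2:3][N:9](C)[N:7]1C(C)=O` holds a new five-membered ring with its two nitrogens side by side. C6 now bears N7, C3 now bears C1, and the formal charges on N7 and N9 are gone.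

Counted from the separated molecules; in this class two molecules meet at the saddle point; all at B3LYP-D3(BJ)/def2-SVP, geometries and harmonic frequencies too, as ideal gases at 298.15 K and 1 atm each. Added here are the changes in zero-point energy and thermal enthalpy and the entropy term, which is minus the temperature times the change in entropy. The barrier goes from 6.6 kcal/mol in electronic energy to 20.4 kcal/mol in free energy: by +13.8 kcal/mol. By itself the entropy term is +13.3 kcal/mol: two molecules that moved freely are one unit at the saddle point, and that motion is now vibration. Over 54 counted reactions of the class: a median of +13.2 kcal/mol, +11.7 kcal/mol to +15.0 kcal/mol for four in five; here it lies inside that range. What to try on a further reaction of the class: add 13.2 kcal/mol, allow a margin of 1.8 kcal/mol; at least four cases in five stayed inside that. This reaction's own sum, 19.8 kcal/mol, misses the computed 20.4 kcal/mol by 0.6 kcal/mol: inside the margin.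

How often such an estimate holds was counted on some computed cases of the class; for further cases it may hold less often.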